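Groups at the reacting atoms, as drawn in `C/[CH:8]=[CH:6]/[CH:1]=[CH2:4].COC[C:7](C)=[S:9]>>COC[C@@:7]1(C)[C@H:8](C)[CH:6]=[CH:1][CH2:4][S:9]1`: C8, one end of the diene, carries a methyl group; C4, the other end, is a methylene end with two hydrogens; C7, the thiocarbonyl carbon, carries a methyl and a methoxymethyl group; S9 is bonded to C7 alone. As drawn, from left to right, this step is a hetero-Diels-Alder reaction of a diene with a thiocarbonyl compound. The diene `[CH2:4]=[CH:1]/[CH:6]=[CH:8]/C` is an open chain of five carbons, with double bonds at C8-C6 and C1-C4 and a single bond at C6-C1. Its partner `COC[C:7](C)=[S:9]` is a thioketone, and the methoxymethyl group gives it an ether oxygen one carbon away from C7. Two bonds form: C8-C7 and C4-S9. C7-S9 drops to a single bond. C8-C6 drops to a single bond, C1-C4 drops to a single bond, and C6-C1 rises to a double bond. At the saddle point the reacting atoms form a ring of six atoms, and with methoxymethyl as reference group the transition state is exo. The product `COC[C@:7]1(C)[S:9][CH2:4][CH:1]=[CH:6][C@H:8]1C` has a new six-membered ring containing one sulfur: C7 now bears S9 and C8 beside its two groups, C4 bears S9, and C7 and C8 are both stereocentres as drawn. B3LYP-D3(BJ)/def2-SVP, gas phase, for energies, geometries and harmonic frequencies alike; in this class two molecules meet at the saddle point, and both barriers count from the separated molecules. The energy that vibrations keep at absolute zero, the zero-point energy, differs between starting point and saddle point: that difference is added to the electronic barrier. The correction of +1.8 kcal/mol carries this step's electronic barrier, 7.5 kcal/mol, to the barrier with zero-point energy, 9.3 kcal/mol. 148 of this class's steps give a median correction of +1.4 kcal/mol; their middle four fifths span +0.9 kcal/mol to +1.8 kcal/mol; the step told here lies at the upper end of that range. The rule to carry over: electronic barrier plus 1.4 kcal/mol gives the barrier with zero-point energy, within 0.5 kcal/mol for at least four in five counted steps. Tried on this step: 7.5 kcal/mol and 1.4 kcal/mol add up to 8.9 kcal/mol; the calculation gives 9.3 kcal/mol: 0.4 kcal/mol off, inside the margin.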